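At the reactant end of the path stand two separate molecules, with no bond drawn between them. With labels on the reacting atoms, the step as drawn is `C[C:1]#[N+:6][S-:5].C[C:3](C)=[CH:2]c1ccoc1>>C[C:1]1=[N:6][S:5][C:3](C)(C)[C@H:2]1c1ccoc1`.

As drawn, from left to right, this step is a 1,3-dipolar cycloaddition of a nitrile sulfide to an alkene.

In the first molecule, `C[C:1]#[N+:6][S-:5]`, the chain runs from C1 through N6 to S5. C1 carries a methyl group, C1-N6 is drawn as a triple bond, N6 bears a formal plus charge, and S5, bonded to N6 alone, bears a formal minus charge. In the second molecule, `C[C:3](C)=[CH:2]c1ccoc1`, C2-C3 is the double bond. C3 carries two methyl groups and no hydrogen, while C2 carries one hydrogen and a furan ring.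

Two bonds form: C1-C2 and S5-C3. The molecule on the right of the arrow holds a five-membered ring, and that ring is made of C1, C2, C3, S5 and N6. C2-C3 drops to a single bond. C1-N6 is drawn there as a double bond, and the furan ring stands on C2.

The level is B3LYP-D3(BJ)/def2-SVP in the gas phase and the energies are given in electronic energy, unless something else is named; a barrier is counted from the complex of the two partners. The bond orders are of Wiberg's kind, in the IAO basis. The bonds to watch are C1-C2 and S5-C3: at 26% of the stretch of the path in which the bonds change the electronic energy at B3LYP-D3(BJ)/def2-SVP in the gas phase is 16.2 kcal/mol above the complex of the two partners, with C1-C2 at 2.29 Å (bond order 0.22), S5-C3 at 2.79 Å (0.19).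

Where does the transition state lie? The transition state comes at 32% of the stretch of the path in which the bonds change.

How far have the bond changes come at that point? Judged by how far the bond changes have come, the transition state is early.

How high is the barrier? The calculation arrives at a barrier in electronic energy above the complex of the two partners at B3LYP-D3(BJ)/def2-SVP in the gas phase that comes to 16.6 kcal/mol. Beside it stands a barrier in electronic energy above the complex of the two partners at ωB97M-V/def2-TZVP//B3LYP-D3(BJ)/def2-SVP in the gas phase that comes to 19.1 kcal/mol.

How many stages does the path have? The path has a single stage.

At which point of the stretch is each of the two new bonds half changed? C1-C2 is half changed at 43% of the stretch of the path in which the bonds change, and S5-C3 is half changed at 49% of that stretch.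

Then C1-C2 and S5-C3 call for a second look: at 99% of the stretch of the path in which the bonds change the electronic energy at B3LYP-D3(BJ)/def2-SVP in the gas phase is 20.8 kcal/mol below the complex of the two partners, with C1-C2 at 1.55 Å (bond order 0.94), S5-C3 at 2.11 Å (0.84).

At 99% of that stretch the path is not yet at its end: the energy there lies 9.5 kcal/mol above the minimum at the product end of the path. The calculation gives a -30.3 kcal/mol reaction energy in electronic energy between the minima at the two ends of the path at B3LYP-D3(BJ)/def2-SVP in the gas phase. On the same geometries the more reliable ωB97M-V/def2-TZVP gives this step a reaction energy of -40.4 kcal/mol.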